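Could you take me along this step, bond by bond, from the bridged molecule to carbon dioxide?

Gladly. Start at the reactant end of the path, with the reaction as drawn: `COC(=O)[C:2]1=[CH:10][C@@H:3]2[O:9][C:8](=O)[C@H:11]1[CH:6]=[C:4]2C>>COC(=O)[c:2]1[cH:10][cH:3][c:4](C)[cH:6][cH:11]1.O=[C:8]=[O:9]`. The step drawn here, read from left to right, is a retro-Diels-Alder loss of carbon dioxide from the bicyclic adduct of a 2-pyrone and an alkyne.

Now read the reactant, `COC(=O)[C:2]1=[CH:10][C@@H:3]2[O:9][C:8](=O)[C@H:11]1[CH:6]=[C:4]2C`, atom by atom. It holds a six-membered carbon ring. Walking round that ring you meet C2, C10, C3, C4, C6 and C11, and then C2 again. C2 carries the ester group and is drawn double to C10. C4 carries the methyl group and is drawn double to C6. C3 and C11 are the bridgehead atoms, each with one hydrogen. A bridge of two atoms spans them: C3 holds O9, O9 holds C8, and C8 holds C11. C8 also bears a carbonyl oxygen.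

Now the other side of the arrow. The bridge has gone as `O=[C:8]=[O:9]`, which holds C8, O9 and the carbonyl oxygen. The carbon ring remains in `COC(=O)[c:2]1[cH:10][cH:3][c:4](C)[cH:6][cH:11]1`, with the ester group on C2 and the methyl group on C4. The two bonds that break are C11-C8 and C3-O9. O9-C8 rises to a double bond. The height of the barrier and the way the two breaking bonds share the work are the questions to carry along the path.

For the numbers to come, barriers are counted from the minimum at the reactant end of the path; unless something else is named they are given in electronic energy, in the gas phase, at B3LYP-D3(BJ)/def2-SVP. Also, the charges are IAO charges and the bond orders are of Wiberg's kind, in the IAO basis.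

Keep your eye on the two bonds that tie the bridge to the ring, C11-C8 and C3-O9. In the calculation, at 2% of the stretch of the path in which the bonds change the electronic energy at B3LYP-D3(BJ)/def2-SVP in the gas phase is 4.6 kcal/mol above the minimum at the reactant end of the path, with C11-C8 at 1.56 Å (bond order 0.88), C3-O9 at 1.58 Å (0.82).

Where does the transition state lie? The transition state lies at 36% of the stretch of the path in which the bonds change.

How high does it stand? The climb comes out as a 15.5 kcal/mol barrier in electronic energy above the minimum at the reactant end of the path at B3LYP-D3(BJ)/def2-SVP in the gas phase. Beside it stands a 20.6 kcal/mol barrier in electronic energy above the minimum at the reactant end of the path at ωB97M-V/def2-TZVP//B3LYP-D3(BJ)/def2-SVP in the gas phase.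

How far have the bond changes come there? Judged by how far the bond changes have come at the transition state, 39% on average (under 40% early, over 60% late), the transition state is early; the per cent of the stretch says where it lies on the way, which is another measure.

Which of the two breaking bonds has moved further at that point? At the transition state, C11-C8 is less advanced than C3-O9.

And along the whole path, do C3-O9 and C11-C8 break together, or one after the other? Along the path C3-O9 changes before C11-C8. Put in figures, C3-O9 reaches half of its change at 36% of the stretch of the path in which the bonds change, and C11-C8 reaches half of its change at 51% of that stretch. The path runs in one stage.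

Now look again at C11-C8 and C3-O9, with C8 and O9 in view. In the computed path, at 97% of the stretch of the path in which the bonds change the electronic energy at B3LYP-D3(BJ)/def2-SVP in the gas phase is 23.9 kcal/mol below the minimum at the reactant end of the path, with C11-C8 at 2.36 Å (bond order 0.08), C3-O9 at 2.36 Å (0.02).

The point at 97% of that stretch is not the path's end: its energy stands 28.6 kcal/mol above the minimum at the product end of the path. The calculation gives a reaction energy of -52.5 kcal/mol in electronic energy between the minima at the two ends of the path at B3LYP-D3(BJ)/def2-SVP in the gas phase.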